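`[H]/N=[C:8](/O)[C:5](=[C:6](N)N)[NH2:1]`

Question: for the shift of carbon C8 from C5 to C6 in `[H]/N=[C:8](/O)[C:5]([NH2:1])=[C:6](N)N`, how does the calculated barrier move when the level of theory is changed while the geometries stay as they were optimised?

Answer. Two bonds as drawn have to change. C8-C5 breaks and C8-C6 forms. With its labels the step is `[H]/N=[C:8](/O)[C:5](=[C:6](N)N)[NH2:1]>>[H]/N=[C:8](/O)[C:6](N)(N)[C-:5]=[NH2+:1]`. In the reactant `[H]/N=[C:8](/O)[C:5](=[C:6](N)N)[NH2:1]` the carbon C8 carries the imine nitrogen and the hydroxyl group, and it is attached to C5. C5 also holds the amino nitrogen N1 and is drawn with a double bond to C6, which bears two amino groups. In the product `[H]/N=[C:8](/O)[C:6](N)(N)[C-:5]=[NH2+:1]` C8 is attached to C6, which now has four single bonds. C5 is left with two neighbours and a formal negative charge, and N1 is drawn with a formal positive charge. Along with the migration, C5-C6 drops to a single bond and C5-N1 rises to a double bond. C8 moves between two carbons that are bonded to each other, so at the saddle point the reacting atoms C5, C6 and C8 form a ring of three atoms.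

The saddle point and the minima on both sides of it were optimised at B3LYP-D3(BJ)/def2-SVP in the gas phase. Every other level enters as a single point on those geometries. What is open can be put as questions. How high is the climb to the three-membered ring? What does the dispersion term do to it? What does each of the other levels do to it?

The convention for the energies comes before any of them: unless something else is named, an energy here is an electronic energy at B3LYP-D3(BJ)/def2-SVP in the gas phase, and a barrier is counted from the minimum at the reactant end of the path.

The shifts are taken ahead of the barriers, starting with the dispersion term. According to the calculation, at B3LYP-D3(BJ)/def2-SVP, in electronic energy, the D3(BJ) dispersion term moves the barrier, counted from the minimum at the reactant end of the path, by 0.4 kcal/mol, which counts as about the same.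

Next comes the change of level to the triple-zeta single points. The calculation finds that, set against B3LYP-D3(BJ)/def2-SVP, M06-2X/def2-TZVP//B3LYP-D3(BJ)/def2-SVP lowers the barrier, counted from the minimum at the reactant end of the path, by 2.4 kcal/mol, both in electronic energy in the gas phase.

For the remaining level the calculation finds that, set against B3LYP-D3(BJ)/def2-SVP, ωB97M-V/def2-TZVP//B3LYP-D3(BJ)/def2-SVP lowers the barrier, counted from the minimum at the reactant end of the path, by 3.2 kcal/mol, both in electronic energy in the gas phase.

Now the barriers themselves, level by level. By the calculation, the barrier in electronic energy above the minimum at the reactant end of the path in the gas phase, always with the saddle point and the minima on both sides as optimised at B3LYP-D3(BJ)/def2-SVP, comes to 71.6 kcal/mol at B3LYP-D3(BJ)/def2-SVP, 72.0 kcal/mol at B3LYP/def2-SVP, 69.2 kcal/mol at M06-2X/def2-TZVP and 68.4 kcal/mol at ωB97M-V/def2-TZVP.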